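A student asks: what happens when `C[S:2]CCOC(C)=O` meets `CC(=O)[CH2:5][Br:8]`, which bonds change, and how high is the barrier?

Let us begin with the drawing, before any number. S2 carries a methyl group and a two-carbon chain that leads to an ester group. C5 sits between a carbonyl group and Br8. Written out with labels, the reaction is `CC(=O)OCC[S:2]C.CC(=O)[CH2:5][Br:8]>>CC(=O)OCC[S@@+:2](C)[CH2:5]C(C)=O.[Br-:8]`. The step drawn here, read from left to right, is a bimolecular alkylation of a sulfide by an alkyl halide to a sulfonium salt. On the right, S2 bears a formal positive charge and Br8 stands alone as bromide. So S2-C5 forms and C5-Br8 breaks.

Now take the structures alone and see what one could reason from them. The forecaster reasoned that sulfur would attack C5 and push out bromide through a single transition state. It reasoned that the polar medium should stabilise the charged products, so the step should not be strongly uphill and the transition state should be central. The forecaster expected the leaving bond to stretch slightly ahead of the forming one, so C5-Br8 would change before S2-C5. The forecaster reasoned that the carbonyl group next to C5 should lower the barrier. It also reasoned that bromide should be a good leaving group and that sulfur should be a weaker attacker than an amine of like size. From these points the forecaster guessed a figure for the barrier.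

Now we can turn to the calculation, and two conventions come along with it. Energies are given in electronic energy at B3LYP-D3(BJ)/ma-def2-SVP (with p functions on hydrogen) in a conductor-like polarizable continuum model of acetonitrile, unless something else is named, and a barrier is counted from the complex of the two partners; the geometries were optimised in that medium too. The bond orders are of Wiberg's kind, in the IAO basis and the charges are IAO charges.

How many stages does the path have? The blind forecast that the path would run in one stage holds: the path has a single stage.

Around C5 the two bonds to watch are S2-C5 and C5-Br8, and at 1% of the stretch of the path in which the bonds change the electronic energy at B3LYP-D3(BJ)/ma-def2-SVP (with p functions on hydrogen) in a conductor-like polarizable continuum model of acetonitrile is 2.8 kcal/mol above the complex of the two partners, with S2-C5 at 2.92 Å (bond order 0.05), C5-Br8 at 2.04 Å (0.89).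

Where does the transition state lie? The transition state lies at 49% of the stretch of the path in which the bonds change.

Back at S2-C5 and C5-Br8, at 49% of the stretch of the path in which the bonds change the electronic energy at B3LYP-D3(BJ)/ma-def2-SVP (with p functions on hydrogen) in a conductor-like polarizable continuum model of acetonitrile is 11.8 kcal/mol above the complex of the two partners, with S2-C5 at 2.43 Å (bond order 0.40), C5-Br8 at 2.49 Å (0.44).

The point at 49% of that stretch is not the path's end: its energy stands 16.4 kcal/mol above the minimum at the product end of the path.

The step has a reaction energy of -4.6 kcal/mol in electronic energy between the minima at the two ends of the path at B3LYP-D3(BJ)/ma-def2-SVP (with p functions on hydrogen) in a conductor-like polarizable continuum model of acetonitrile.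

How far along is the transition state by bond order? The blind forecast that the transition state would be central holds: the two forming and breaking bonds have made 48% of their change in bond order at the transition state, on average: by that measure (under 40% early, over 60% late) it is central; where it lies on the way, in per cent of the stretch, is another measure.

Bond by bond, S2-C5 is half changed at 56% of the stretch of the path in which the bonds change, and C5-Br8 is half changed at 45% of that stretch.

Concerning the sequence, the blind forecast that C5-Br8 would change before S2-C5 along the path has the numbers leaning in its favour: they put C5-Br8 ahead, though not by enough on every measure for a firm call.

That leaves the last part of your question: how high is the barrier? The calculation has a barrier in electronic energy above the complex of the two partners at ωB97M-V/def2-TZVP//B3LYP-D3(BJ)/ma-def2-SVP (with p functions on hydrogen) in a conductor-like polarizable continuum model of acetonitrile that comes to 18.2 kcal/mol.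

For the path itself there is a barrier in electronic energy above the complex of the two partners at B3LYP-D3(BJ)/ma-def2-SVP (with p functions on hydrogen) in a conductor-like polarizable continuum model of acetonitrile that comes to 11.8 kcal/mol.

The blind forecast of 15.0 kcal/mol for the barrier in electronic energy above the complex of the two partners at B3LYP-D3(BJ)/ma-def2-SVP (with p functions on hydrogen) in a conductor-like polarizable continuum model of acetonitrile was 3.2 kcal/mol too high.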